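Start with what is drawn. You have `CC/[CH:4]=[N+:5](/C)[CH2-:6]`: C4 carries an ethyl group, C6 is a bare methylene end, and N5 between them carries a methyl group. Its partner is `c1ccc([C:2]#[CH:3])nc1`: C2 carries the pyridyl ring, and C3 carries one hydrogen and nothing else. So the two ends of one molecule can meet the two ends of the triple bond. How many ways can that go? Two, so write both down.

One way is `CC/[CH:4]=[N+:5](/C)[CH2-:6].c1ccc([C:2]#[CH:3])nc1>>CC[C@@H:4]1[N:5](C)[CH2:6][C:2](c2ccccn2)=[CH:3]1`: C4-C3 forms and C6-C2 forms. This is the substituted carbon at unsubstituted carbon path, and it leads to `CC[C@H]1C=C(c2ccccn2)CN1C`. The other way is `CC/[CH:4]=[N+:5](/C)[CH2-:6].c1ccc([C:2]#[CH:3])nc1>>CC[C@H:4]1[N:5](C)[CH2:6][CH:3]=[C:2]1c1ccccn1`: C4-C2 forms and C6-C3 forms. This is the substituted carbon at substituted carbon path, and it leads to `CC[C@@H:4]1[C:2](c2ccccn2)=[CH:3][CH2:6][N:5]1C`. Each product is a five-membered ring with N5 in it and a double bond between C2 and C3. Look at the formal charges too: N5 is drawn positive and C6 negative at the start, and both are neutral in the products. Now see where the groups land. The second product has C4 bonded straight to C2, ethyl carbon to pyridyl carbon. The other product has C3 standing between those two carbons.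

What would a forecaster make of the structures alone? The forecaster reasoned that the pyridyl ring would leave the triple bond short of electrons. It reasoned that the empty orbital should be largest at C3, because negative charge left on C2 could spread into the ring. The forecaster thought that the ethyl group would push electron density toward C4, giving the filled orbital of the other partner its larger lobe there, but that is probably mistaken: an alkyl group on C4 tends to put the larger lobe at the far end, C6. Large lobe should meet large lobe, which on the forecaster's premise would join C4 to C3 and C6 to C2. The forecaster argued that the rival path would bring the ethyl and pyridyl groups onto adjacent ring carbons, where they would get in each other's way. The forecaster expected that the substituted carbon at unsubstituted carbon path would have the lower barrier, and it guessed a gap between the two.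

The level is ωB97M-V/def2-TZVP//B3LYP-D3(BJ)/def2-SVP in the gas phase, the energies are given in electronic energy and a barrier is counted from the separated molecules, unless something else is named. The blind forecast that the substituted carbon at unsubstituted carbon path would have the lower barrier does not hold: the barrier in electronic energy above the separated molecules at ωB97M-V/def2-TZVP//B3LYP-D3(BJ)/def2-SVP in the gas phase on the substituted carbon at unsubstituted carbon path, -0.3 kcal/mol, is higher than that on the substituted carbon at substituted carbon path, -1.6 kcal/mol. As for the gap between the paths, the blind forecast of 2.2 kcal/mol for the gap by which the substituted carbon at unsubstituted carbon path would lie below the other, both barriers taken in electronic energy above the separated molecules at ωB97M-V/def2-TZVP//B3LYP-D3(BJ)/def2-SVP in the gas phase, came out 3.5 kcal/mol too large.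

Now walk each path to its transition state. Charges are IAO charges and bond orders are Wiberg bond orders in the IAO basis, at B3LYP-D3(BJ)/def2-SVP. In both, the reacting atoms form a ring of five atoms. The transition state is early in both paths.

Take the path that joins C4 to C2. C4-C2 stands at 10% of its change in bond order at the transition state of the substituted carbon at substituted carbon path, and C6-C3 stands at 21% of its change in bond order. Now the path that joins C4 to C3. C4-C3 stands at 21% of its change in bond order at the transition state of the substituted carbon at unsubstituted carbon path, and C6-C2 stands at 12% of its change in bond order.

How does the charge sit at these saddle points? At C4 you find a charge of -0.10 e on C4 at the transition state of the substituted carbon at substituted carbon path and a charge of -0.12 e on C4 at the transition state of the substituted carbon at unsubstituted carbon path. The charge on C6 at the transition state of the substituted carbon at substituted carbon path, -0.31 e, and that at the transition state of the substituted carbon at unsubstituted carbon path, -0.30 e, are about the same.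

Where do the two paths stand, then? The substituted carbon at substituted carbon path is favoured over the substituted carbon at unsubstituted carbon path, of the paths computed. Between the two saddle points, the barrier in electronic energy above the separated molecules at ωB97M-V/def2-TZVP//B3LYP-D3(BJ)/def2-SVP in the gas phase of the substituted carbon at unsubstituted carbon path lies 1.3 kcal/mol above that of the substituted carbon at substituted carbon path.

What about the products at the end of each path? The reaction energy in electronic energy between the separate, relaxed molecules of the two sides at ωB97M-V/def2-TZVP//B3LYP-D3(BJ)/def2-SVP in the gas phase on the substituted carbon at substituted carbon path, -89.6 kcal/mol, and that on the substituted carbon at unsubstituted carbon path, -89.6 kcal/mol, are about the same.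

And the level that built the geometries? The barrier in electronic energy above the separated molecules at B3LYP-D3(BJ)/def2-SVP in the gas phase on the substituted carbon at substituted carbon path, -7.1 kcal/mol, is lower than that on the substituted carbon at unsubstituted carbon path, -5.3 kcal/mol.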